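Which bonds change in the step `CN1[CH2:6][CH:2]=[C:5](c2ccc(Br)cc2)[CH2:1]1>>Cn1[cH:6][cH:2][c:5](-c2ccc(Br)cc2)[cH:1]1.[H][H]`, how high is its barrier, where does its transition state lie, and do the bonds change together or one after the other?

At the reactant end of the path stands `CN1[CH2:6][CH:2]=[C:5](c2ccc(Br)cc2)[CH2:1]1`, with all its bonds as drawn. The ring has five members: the nitrogen, which carries the methyl group, then C6, C2, C5 and C1, and back to the nitrogen. C2 and C5 share the one double bond of the ring, and C5 carries the bromophenyl group. C6 and C1 are the two ring methylene carbons, each bonded to the nitrogen. H6 is one of the two hydrogens on C6, and H1 is one of the two on C1. The right-hand side of the reaction shows `Cn1ccc(-c2ccc(Br)cc2)c1` and `[H][H]`.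

The step drawn here, read from left to right, is a loss of dihydrogen from a five-membered ring (a 1,4-elimination across the ring).

Reading the two sides against each other gives the list of changes. H6-C6 breaks, C1-H1 breaks and H6-H1 forms, which makes two bonds that break and one that forms. In the ring, C6-C2 rises to a double bond, C5-C1 rises to a double bond, and C2-C5 drops to a single bond. The two hydrogens that leave come from the two carbons flanking the nitrogen.

The structures leave three things open. How high is the barrier? At what place on the path does the transition state stand? Do the three bonds to H6 and H1 change one after the other, or together?

Two conventions apply to the energies and bonds that come next. Barriers are counted from the minimum at the reactant end of the path; unless something else is named they are given in electronic energy, in the gas phase, at B3LYP-D3(BJ)/def2-SVP. Likewise, bond orders are Wiberg bond orders in the IAO basis and charges are IAO charges.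

The path is read at three places, and at each the eye goes to the same three bonds: H6-H1, between the two departing hydrogens, and H6-C6 and C1-H1, which tie those hydrogens to the ring. In the calculation, at 4% of the stretch of the path in which the bonds change the electronic energy at B3LYP-D3(BJ)/def2-SVP in the gas phase is 21.7 kcal/mol above the minimum at the reactant end of the path, with H6-H1 at 1.67 Å (bond order 0.05), H6-C6 at 1.20 Å (0.84), C1-H1 at 1.19 Å (0.85).

Next in view is the top of the climb. The transition state lies at 36% of the stretch of the path in which the bonds change. At 36% of the stretch of the path in which the bonds change the electronic energy at B3LYP-D3(BJ)/def2-SVP in the gas phase is 45.7 kcal/mol above the minimum at the reactant end of the path, with H6-H1 at 1.12 Å (bond order 0.39), H6-C6 at 1.51 Å (0.47), C1-H1 at 1.49 Å (0.49).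

Which of the two bonds to the ring has come further at this saddle point? H6-C6 and C1-H1 are about equally far along at the transition state. Judged by how far the bond changes have come, the transition state is central.

How high, then, is the step? The calculation gives it a 45.7 kcal/mol barrier in electronic energy above the minimum at the reactant end of the path at B3LYP-D3(BJ)/def2-SVP in the gas phase. Beside it stands a 48.0 kcal/mol barrier in electronic energy above the minimum at the reactant end of the path at ωB97M-V/def2-TZVP//B3LYP-D3(BJ)/def2-SVP in the gas phase.

Now the question of order, taken pair by pair among the three bonds to hydrogen. Along the path H6-C6 and C1-H1 change together, along the path H6-C6 and H6-H1 change together, and along the path C1-H1 and H6-H1 change together. Along the path the bonds change in one stage. Each of the three bonds also has its own midpoint on the path: H6-C6 is half changed at 36% of the stretch of the path in which the bonds change, C1-H1 is half changed at 37% of that stretch, and H6-H1 is half changed at 41% of that stretch.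

What remains is the far side of the saddle point, where the same three bonds are read once more.

At 99% of the stretch of the path in which the bonds change the electronic energy at B3LYP-D3(BJ)/def2-SVP in the gas phase is 14.5 kcal/mol above the minimum at the reactant end of the path, with H6-H1 at 0.77 Å (bond order 0.93), H6-C6 at 2.16 Å (0.04), C1-H1 at 2.13 Å (0.05). At 99% of that stretch the path is not yet at its end: the energy there lies 11.4 kcal/mol above the minimum at the product end of the path. The step has a reaction energy in electronic energy between the minima at the two ends of the path at B3LYP-D3(BJ)/def2-SVP in the gas phase that comes to 3.1 kcal/mol.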